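Two dienes meet the same aldehyde, `C[CH:6]=[O:4]`. One is `C/[CH:7]=[CH:3]/[CH:8]=[CH:1]/OC`, the methoxy member, and the other is `C/[CH:7]=[CH:3]/[CH:8]=[CH:1]/C#N`, the cyano member. Each diene runs C1, C8, C3, C7. C7 carries a methyl group in both, and C1 carries the group that differs. In the aldehyde, C6 bears a methyl group and is double-bonded to O4. The new bonds are C7-C6 and C1-O4, and C3-C8 rises to a double bond in the product ring of six atoms, while C1-C8, C3-C7 and C6-O4 drop to single bonds. The changed group thus sits directly on an atom that gains a bond.

What should that group do to the barrier? From the structures, one would expect the reaction to run best with an electron-rich diene. The forecaster reasoned that the methoxy oxygen would push electron density toward C7 and that C7 would then meet the electrophilic carbonyl carbon C6. A cyano group should drain the diene and make it a poor partner for the carbonyl. The forecaster also judged that oxygen would attach poorly to the carbon bearing that group. It expected the methoxy member to have the lower barrier and named a size for the gap.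

What follows is electronic energy at ωB97M-V/def2-TZVP on geometries from B3LYP-D3(BJ)/def2-SVP in the gas phase wherever nothing else is named, with each barrier counted from the separated molecules. The blind forecast that the methoxy member would have the lower barrier holds: the barrier in electronic energy above the separated molecules at ωB97M-V/def2-TZVP//B3LYP-D3(BJ)/def2-SVP in the gas phase for the methoxy member, 20.2 kcal/mol, is lower than that for the cyano member, 30.2 kcal/mol. On the size of the gap, the blind forecast of 9.0 kcal/mol for the gap by which the methoxy member would lie below the other, both barriers taken in electronic energy above the separated molecules at ωB97M-V/def2-TZVP//B3LYP-D3(BJ)/def2-SVP in the gas phase, came out 1.0 kcal/mol too small, which counts as a hit. Taken from one member to the other, the barrier in electronic energy above the separated molecules at ωB97M-V/def2-TZVP//B3LYP-D3(BJ)/def2-SVP in the gas phase of the cyano member lies 10.0 kcal/mol above that of the methoxy member. Beside this stands the pair on the geometry's own footing: the barrier in electronic energy above the separated molecules at B3LYP-D3(BJ)/def2-SVP in the gas phase for the methoxy member, 15.8 kcal/mol, is lower than that for the cyano member, 25.8 kcal/mol.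

What do the two transition states show at the carbon that carries the group? The bond in question is C1-O4. In the optimised structures, C1-O4 at the transition state of the cyano member, 2.00 Å, is shorter than that bond at the transition state of the methoxy member, 2.09 Å.

And at the methyl-bearing end of the diene? The bond there is C7-C6. For this pair of structures, C7-C6 at the transition state of the methoxy member, 2.00 Å, and that bond at the transition state of the cyano member, 1.98 Å, are about the same.

How far have the new bonds come? By bond order is meant the Wiberg bond order in the IAO basis, at B3LYP-D3(BJ)/def2-SVP. On average the two forming bonds stand at 40% of their change in bond order at the transition state of the methoxy member, and on average the two forming bonds stand at 45% of their change in bond order at the transition state of the cyano member. On the position along the path, the transition state of the methoxy member is early, and the transition state of the cyano member is central.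

How evenly do the two bonds change? The synchronicity at the transition state of the methoxy member, 0.73, is smaller than that at the transition state of the cyano member, 0.85. Within the methoxy structure, C7-C6 is further along than C1-O4 at the transition state of the methoxy member.

Where does the step end? The products are `CO[C@@H]1C=C[C@H](C)[C@H](C)O1` and `C[C@@H]1C=C[C@H](C#N)O[C@@H]1C`. For these two, the reaction energy in electronic energy between the separate, relaxed molecules of the two sides at ωB97M-V/def2-TZVP//B3LYP-D3(BJ)/def2-SVP in the gas phase for the cyano member, -19.0 kcal/mol, is higher than that for the methoxy member, -27.0 kcal/mol.

Does the C1-O4 distance go along with the barrier here?

In this pair the lower barrier in electronic energy above the separated molecules at ωB97M-V/def2-TZVP//B3LYP-D3(BJ)/def2-SVP in the gas phase goes with the longer C1-O4 distance at the transition state.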